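`COC(OC)/[CH:3]=[CH:9]/[CH2:6][Si:1](F)(F)F>>COC(OC)[C@H:3]([CH:9]=[CH2:6])[Si:1](F)(F)F`

`F[Si:1](F)(F)[CH2:6]/[CH:9]=[CH:3]/c1cccnc1>>F[Si:1](F)(F)[C@@H:3](c1cccnc1)[CH:9]=[CH2:6]`

The two reactions drawn here belong to one class: read from left to right, each is a 1,3-silyl shift of an allylsilane.

One group separates the two structures: C3 carries a dimethoxymethyl group in the dimethoxymethyl member and a 3-pyridyl group in the 3-pyridyl member. The rest of the two starting molecules is identical. Each has a three-carbon chain, C3, C9 and C6, with a double bond between C3 and C9 and a trifluorosilyl group, Si1 with its three fluorines, on the methylene end C6. In the dimethoxymethyl member the group is a single carbon bearing one hydrogen and two methoxy groups. In the 3-pyridyl member it is a pyridine ring, six-membered with one nitrogen, joined through the ring carbon meta to that nitrogen. In both reactions the Si1-C3 bond forms and the Si1-C6 bond breaks. C6-C9 rises to a double bond and C9-C3 drops to a single bond. The changed group sits directly on an atom that gains a bond: C3, the carbon that takes up silicon. In each product C6 is a terminal methylene double-bonded to C9, and C3 is a saturated carbon holding one hydrogen, the trifluorosilyl group, the new vinyl group and the changed group.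

A gap is called only where it is larger than 1.0 kcal/mol; the zero of both barriers is the reactant at its lowest located minimum; every barrier below is an electronic energy in the gas phase; no structure is optimised anew for either level: the geometries are those of B3LYP-D3(BJ)/def2-SVP.

For the dimethoxymethyl member the barrier at B3LYP-D3(BJ)/def2-SVP is 43.9 kcal/mol, for the 3-pyridyl member it is 47.6 kcal/mol; the dimethoxymethyl member's is the lower by 3.7 kcal/mol.

The dimethoxymethyl member comes to a barrier of 47.9 kcal/mol at B3LYP-D3(BJ)/def2-TZVP, the 3-pyridyl member to one of 50.2 kcal/mol; the gap is 2.3 kcal/mol, and the lower barrier is the dimethoxymethyl member's.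

From B3LYP-D3(BJ)/def2-SVP to B3LYP-D3(BJ)/def2-TZVP the dimethoxymethyl member's barrier moves by +4.0 kcal/mol and the 3-pyridyl member's by +2.6 kcal/mol; the 3-pyridyl member's barrier less the dimethoxymethyl member's makes a gap of +3.7 kcal/mol before the change and of +2.3 kcal/mol after, a move of 1.4 kcal/mol.

Taking the counted pairs of the class together, 245 pairs of 186 reactions, the median size of a barrier's move is 1.3 kcal/mol, that of a gap's move 0.1 kcal/mol; 0.4 kcal/mol or less is the move of eight gaps in ten; 158 of the pairs have a gap that is called at B3LYP-D3(BJ)/def2-SVP: at B3LYP-D3(BJ)/def2-TZVP the order is kept in 149 of these, turned round in none and too close to call in 9; this pair is one of those counted.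

Where a further pair of the class comes in, what the gap is at B3LYP-D3(BJ)/def2-SVP serves as the estimate at B3LYP-D3(BJ)/def2-TZVP, and eight of ten stay within 0.4 kcal/mol of that; the barriers themselves move at least twice as far: 1.3 kcal/mol in the median against 0.1 kcal/mol; the 0.4 kcal/mol comes from the spread of the gaps' moves and says nothing of the error of either level.

For this pair the gap's move is 1.4 kcal/mol: beyond the 0.4 kcal/mol that covers eight cases of ten; the pair's order holds: the dimethoxymethyl member has the lower barrier at B3LYP-D3(BJ)/def2-SVP and at B3LYP-D3(BJ)/def2-TZVP.

How often such an estimate holds was counted on some computed cases of the class; for further cases it may hold less often.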